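`N[C:7](=O)[CH2:9][C:6](=O)[O:1]O`

The bonds to make and break run between C7, C9, C6 and O1: `N[C:7](=O)[CH2:9][C:6](=O)[O:1]O>>O=[C:6]=[CH2:9].N[C:7](=O)[O:1]O`. A carbon-oxygen bond forms, a carbon-carbon bond breaks, a carbon-oxygen bond breaks and a carbon-carbon single bond becomes a double bond: this pattern the step shares with the other members of its class, steps that start from one molecule, all from two public data sets, all recomputed alike. For the class it counts which bonds change and which of them share an atom, nothing else in the molecule; no member has more than 10 non-hydrogen atoms. C7-O1 forms, C9-C7 and C6-O1 break, and C9-C6 rises to a double bond. The reactant is an open chain of three carbons with the methylene carbon C9 in the middle. C7, at one end, is an amide carbon: it carries a carbonyl oxygen and an amino group. C6, at the other end, carries a carbonyl oxygen of its own and O1. O1 is single-bonded to a second oxygen, and that oxygen ends in a hydrogen. This end of the chain is a peroxy acid. At the saddle point C7, C9, C6 and O1 form a ring of four atoms. One molecule goes in and two come out. One product is ketene, `[CH2:9]=[C:6]=O`: C9 and C6 now share a double bond, C9 keeps its two hydrogens, and C6 bears C9 and its carbonyl oxygen alone. The other is `N[C:7](=O)[O:1]O`: the new bond puts O1, with its hydrogen-capped oxygen, on C7, next to the carbonyl oxygen and the amino group. On geometries from B3LYP-D3(BJ)/def2-SVP throughout: electronic energies in the gas phase, with barriers from the minimum at the reactant end of the path. The barrier of this step: 74.0 kcal/mol at B3LYP/def2-SVP; 73.7 kcal/mol at B3LYP-D3(BJ)/def2-SVP; the move, -0.3 kcal/mol. In its class, 343 steps computed alike, the same change comes to -0.1 kcal/mol in the median and to between -0.8 kcal/mol and +0.4 kcal/mol in eight of ten: this step lies inside that span. The class's median move is small, -0.1 kcal/mol, so it is the allowance that counts; for a next step computed alike expect the barrier at B3LYP-D3(BJ)/def2-SVP within 0.7 kcal/mol of its barrier at B3LYP/def2-SVP plus the class's median: of the steps counted, eight of ten or more bear that out. Taken as it is, this step's barrier at B3LYP/def2-SVP misses the one at B3LYP-D3(BJ)/def2-SVP by 0.3 kcal/mol; the class's median added gives a sum of 73.9 kcal/mol, 0.2 kcal/mol away: within the allowance. This step is itself among the 343 steps counted.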